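Which groups sit on the reacting atoms? The reaction as drawn is `CN(C)C(=O)[C@H:7]1[CH2:1][O:3][C:4]1=O>>CN(C)C(=O)[CH:7]=[CH2:1].O=[C:4]=[O:3]`.

As drawn, from left to right, this step is a loss of carbon dioxide from a beta-lactone ([2+2] cycloreversion to an alkene).

What does the reactant carry? Its ring has four atoms: C7, C1, O3 and C4. C7 bears one hydrogen and the dimethylamide group, attached through the amide carbonyl carbon, and it is drawn with a defined configuration. C1 is a methylene carbon bonded to O3. C4 is the lactone carbonyl carbon, bonded to O3 and C7, and it carries a doubly bonded oxygen of its own.

What comes out of the step? One product is an alkene whose doubly bonded carbons are C7 and C1. It has the dimethylamide group and one hydrogen on C7, two hydrogens on C1, and no stereocentre. The other product is carbon dioxide, with C4 between O3 and the former carbonyl oxygen.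

Which bonds change? C7-C4 breaks, and C1-O3 breaks. C7-C1 rises to a double bond. O3-C4 rises to a double bond.

The structures are the gas-phase ones throughout, and a solvent model is laid on them in single-point calculations; every barrier is taken from the reactant at its lowest located minimum; every barrier here is an electronic energy at B3LYP-D3(BJ)/def2-SVP.

For this step the calculation gives a barrier of 37.5 kcal/mol in the gas phase and of 37.0 kcal/mol in a conductor-like polarizable continuum model of acetonitrile; that makes a shift of -0.5 kcal/mol.

With 172 steps of this class counted, the same change of medium shifts the barrier by -4.1 kcal/mol in the median, and by -6.8 kcal/mol to -0.6 kcal/mol in eight of ten; this step, itself counted, lies above that span.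

For a further step that belongs to this class, its barrier in the gas phase less 4.1 kcal/mol stands for the one in the conductor-like model of acetonitrile, in most cases within 3.5 kcal/mol, the span's greatest distance from the median; the margin speaks of the shift alone and leaves open whether the continuum model is right; at 3.5 kcal/mol the margin is over half of the median's 4.1 kcal/mol: the rule says which way the barrier shifts rather than how far.

Carried out on this step, the rule gives 37.5 kcal/mol less 4.1 kcal/mol, that is 33.4 kcal/mol, beside 37.0 kcal/mol computed in the conductor-like model of acetonitrile; the gap, 3.6 kcal/mol, lies outside the margin; without the 4.1 kcal/mol of the rule the gap is 0.5 kcal/mol, the smaller of the two: here the 4.1 kcal/mol takes the estimate further off.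

How often such an estimate holds was counted on some computed cases of the class; for further cases it may hold less often.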